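How do these two molecules join up into one ring, and how high is the barrier on the way?

Let us begin at the reactant end of the path and read the reaction as drawn: `C1COC([C:1]#[N+:5][S-:9])O1.CN(C)C(=O)[C:7]#[N:8]>>CN(C)C(=O)[c:7]1[s:9][n:5][c:1](C2OCCO2)[n:8]1`. As drawn, from left to right, this step is a 1,3-dipolar cycloaddition of a nitrile sulfide to a cyano group.

Take the left side one molecule at a time. The first partner is `[S-:9][N+:5]#[C:1]C1OCCO1`. Its carbon C1 carries the ring with two oxygens and is triple-bonded to N5. N5 holds the formal positive charge and carries S9, which holds the formal negative charge. The second partner is `CN(C)C(=O)[C:7]#[N:8]`: it has the triple bond N8-C7, with the dimethylamide group on C7.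

Now the right side. The product has a new five-membered ring, made of one sulfur, two nitrogens and two carbons. C1, N5 and S9 come from the first partner, C7 and N8 from the second, and these are its ring atoms. To close that ring, two bonds form: C1-N8 and S9-C7. So carbon C1 meets nitrogen N8, and sulfur S9 meets carbon C7. C1-N5 and N8-C7, drawn as triple bonds on the left, stand as ring bonds on the right. The ring with two oxygens stays on C1, and the dimethylamide group stays on C7.

Two conventions come in here, so that you can read every number the same way. The level is B3LYP-D3(BJ)/def2-SVP in the gas phase, the energies are given in electronic energy and a barrier is counted from the complex of the two partners, unless something else is named. The bond orders are of Wiberg's kind, in the IAO basis.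

Now follow the atoms along the path. Watch C1 with N8, and S9 with C7, in the calculation: the point at 25% of the stretch of the path in which the bonds change has an electronic energy at B3LYP-D3(BJ)/def2-SVP in the gas phase of 10.7 kcal/mol above the complex of the two partners, with 2.16 Å for C1-N8 (bond order 0.21), 2.71 Å for S9-C7 (0.18).

Keep those two pairs of atoms in view, and take your questions one at a time. Where does the transition state lie? 32% of the stretch of the path in which the bonds change lies before the transition state. How far have the forming bonds come at the transition state? Early or late is judged here by the bond orders: on average the two forming bonds have come 22% of their way at the transition state (early under 40%, late over 60%), which makes it early; the place on the way, in per cent of the stretch, is a second measure.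

Next comes your second question. How high does the transition state stand? The calculation gives an 11.2 kcal/mol barrier in electronic energy above the complex of the two partners at B3LYP-D3(BJ)/def2-SVP in the gas phase. Next to it stands a 12.5 kcal/mol barrier in electronic energy above the complex of the two partners at ωB97M-V/def2-TZVP//B3LYP-D3(BJ)/def2-SVP in the gas phase. The path runs in one stage.

Return now to the same two pairs of atoms, C1 with N8 and S9 with C7: the point at 98% of the stretch of the path in which the bonds change has an electronic energy at B3LYP-D3(BJ)/def2-SVP in the gas phase of 36.3 kcal/mol below the complex of the two partners, with 1.39 Å for C1-N8 (bond order 1.19), 1.85 Å for S9-C7 (1.08). The path goes on beyond the point at 98% of that stretch: the energy there is still 9.5 kcal/mol above the minimum at the product end of the path. The step has a reaction energy of -45.8 kcal/mol in electronic energy between the minima at the two ends of the path at B3LYP-D3(BJ)/def2-SVP in the gas phase.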